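`C[Si](C)(C)[C@H:6]1[CH:3]=[CH:7][O:5]1>>C[Si](C)(C)/[CH:6]=[CH:3]\[CH:7]=[O:5]`

`Clc1ccc([C@H:6]2[CH:3]=[CH:7][O:5]2)cc1>>Clc1ccc(/[CH:6]=[CH:3]\[CH:7]=[O:5])cc1`

One class holds both reactions shown: taken from left to right as drawn, either one is a four-electron ring opening of a 2H-oxete.

Both reactions share the same four labelled atoms, C6, C3, C7 and O5, and each has one molecule on each side. The left-hand side of each is a four-membered ring of three carbons and one oxygen, in which C3 and C7 carry the double bond and O5 closes the ring to C6. The right-hand side of each is an open chain that runs from C6 through C3 and C7 to O5, with O5 as the oxygen of an aldehyde at the chain end. O5-C6 breaks, and the ring is gone. C3-C6 rises to a double bond. O5-C7 rises to a double bond. C7-C3 drops to a single bond. The one group that is changed stands on C6. In the trimethylsilyl member it is the trimethylsilyl group, joined through its silicon. In the 4-chlorophenyl member it is the 4-chlorophenyl group, joined through a ring carbon, with the chlorine at the ring position opposite that carbon. On the left-hand side the group shares C6 with one hydrogen. On the right-hand side it stands on the same atom, at the end of the C3-C6 double bond and cis to C7 across it. On both sides it sits directly on an atom whose bonds change.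

One definition serves both members: right-hand side less left-hand side, taken between the reactant and the product, each at its lowest located minimum; the same structures, those optimised at B3LYP-D3(BJ)/def2-SVP, are used at both levels; two reaction energies within 1.0 kcal/mol of each other are too close to call; otherwise the more negative one is named as the lower; the four reaction energies are electronic energies, computed for the gas phase. For the reaction energy at B3LYP/def2-SVP the calculation returns -29.3 kcal/mol for the trimethylsilyl member and -30.7 kcal/mol for the 4-chlorophenyl member, so that the 4-chlorophenyl member lies 1.4 kcal/mol lower. At B3LYP-D3(BJ)/def2-SVP, -30.0 kcal/mol is computed as the reaction energy of the trimethylsilyl member, -31.0 kcal/mol as that of the 4-chlorophenyl member; with a difference of 1.0 kcal/mol no lower member is named. The difference, the 4-chlorophenyl member's reaction energy less the trimethylsilyl member's, is itself a reaction energy: that of a formal exchange, the 4-chlorophenyl member's reaction run forwards and the trimethylsilyl member's run backwards. From B3LYP/def2-SVP to B3LYP-D3(BJ)/def2-SVP, -0.7 kcal/mol is the shift of the trimethylsilyl member's reaction energy and -0.3 kcal/mol that of the 4-chlorophenyl member's; the difference reads -1.4 kcal/mol at B3LYP/def2-SVP and -1.0 kcal/mol at B3LYP-D3(BJ)/def2-SVP and so changes by 0.4 kcal/mol. The count for this class covers 368 pairs built from 264 reactions: by size, reaction energies shift by 0.6 kcal/mol in the median and differences change by 0.3 kcal/mol; eight in ten differences change by no more than 0.6 kcal/mol; for the 310 pairs that can be ranked at B3LYP/def2-SVP, the ranking at B3LYP-D3(BJ)/def2-SVP is the same in 297, reversed in none and too close to call in 13; this pair is part of that count. If a further pair from the class is to be judged, take the difference at B3LYP-D3(BJ)/def2-SVP to be its value at B3LYP/def2-SVP: within 0.6 kcal/mol of that value eight times out of ten; the ranking is kept in 297 of 310 ranked pairs; the 0.3 kcal/mol of a difference compares with 0.6 kcal/mol for a reaction energy on its own: at least double; whether either level is right in itself, these counts do not say. Carried over unchanged, this pair's difference would be off by 0.4 kcal/mol, within the 0.6 kcal/mol allowed; and a ranking is possible at B3LYP/def2-SVP (the 4-chlorophenyl member lower) but not at B3LYP-D3(BJ)/def2-SVP.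

How often such an estimate holds was counted on some computed cases of the class; for further cases it may hold less often.

With the geometries unchanged, a better level, ωB97M-V/def2-TZVP, gives reaction energies of -25.4 kcal/mol for the trimethylsilyl member and -22.5 kcal/mol for the 4-chlorophenyl member. By those values the trimethylsilyl member has the lower reaction energy.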